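Two molecules, two ways to put them together. Both channels begin with the alcohol `CCCO` and the amidine `[H]/[N:7]=[CH:10]\N`, and in both the carbon-nitrogen double bond of the amidine takes up a carbon on C10 and a hydrogen on N7. The fork lies in which carbon and which hydrogen the alcohol hands over.

Channel 1 reads `C[CH2:1][CH2:8][OH:11].[H]/[N:7]=[CH:10]\N>>[O:11]=[CH2:8].C[CH2:1][CH:10](N)[NH2:7]`. The bond C8-C1 breaks and O11-H11 breaks; C1-C10 forms and H11-N7 forms. The ethyl piece goes onto C10, the hydroxyl hydrogen goes onto N7, and the products are `C=O` and `CCC(N)N`.

Channel 2 reads `[H]/[N:7]=[CH:10]\N.O[CH2:8][CH2:1][CH3:3]>>[CH2:3]=[CH2:1].N[CH:10]([NH2:7])[CH2:8]O`. Again C8-C1 breaks, but now the hydroxymethyl carbon C8 is the one that bonds to the amidine: C10-C8 forms. The hydrogen comes off the methyl group: H3-C3 breaks and N7-H3 forms. The products are `C=C` and `NC(N)CO`.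

In each channel the reacting atoms form a ring of six atoms at the transition state, and the same carbon-carbon bond of the alcohol is cut. What is open: how far has each bond come at each saddle point, how high is each barrier, and does the stretch of the shared breaking bond go along with the barrier?

A word on the yardstick: by bond order is meant the Wiberg bond order in the IAO basis, at B3LYP-D3(BJ)/def2-SVP on the data set's geometries.

For the first channel the optimised saddle point has 2.45 Å for C1-C10 and 1.04 Å for H11-N7 and 2.33 Å for C8-C1 and 1.65 Å for O11-H11 at the transition state of channel 1. On the hydrogen transfer: O11-H11 has made 85% of its change in bond order, and H11-N7 has made 82% of its change in bond order. On the carbon skeleton: C8-C1 has made 64% of its change in bond order, and C1-C10 has made 32% of its change in bond order. Setting the carbon bonds against each other, C8-C1 is further along than C1-C10 at the transition state of channel 1. Overall, the transition state of channel 1 is late.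

The saddle point of the second channel shows 2.60 Å for C10-C8 and 1.08 Å for N7-H3 and 2.26 Å for C8-C1 and 1.80 Å for H3-C3 at the transition state of channel 2. For the hydrogen: H3-C3 has made 84% of its change in bond order, and N7-H3 has made 77% of its change in bond order. For the carbons: C8-C1 has made 56% of its change in bond order, and C10-C8 has made 18% of its change in bond order. Hydrogen against carbon, N7-H3 is further along than C8-C1 at the transition state of channel 2. Here the transition state of channel 2 is central.

Now the energies, and the convention comes with them: energies are given in electronic energy at B3LYP-D3/TZVP in the gas phase, unless something else is named, and a barrier is counted from the separate reactants, each as the data set optimised it on its own. The energies are the RGD1 data set's own, at B3LYP-D3/TZVP; the set assigned each saddle point to its reaction with a trained classifier and reports no path followed from any of them at a DFT level; bond orders and charges are ours, at B3LYP-D3(BJ)/def2-SVP on the data set's geometries.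

In the calculation, from channel 1 to channel 2 the barrier in electronic energy at B3LYP-D3/TZVP in the gas phase (above the separate reactants, each as the data set optimised it on its own) goes up by 30.3 kcal/mol, from 57.3 kcal/mol to 87.6 kcal/mol. No winner is named among these channels: the data set holds further channels from this reactant that are not told here.

On the two product sides, the reaction energy in electronic energy at B3LYP-D3/TZVP in the gas phase (between the molecules of the two sides, each as the data set optimised it on its own) on channel 2, 15.8 kcal/mol, is higher than that on channel 1, 7.9 kcal/mol.

What sets the two saddle points apart in the bond they share? In length, C8-C1 at the transition state of channel 2, 2.26 Å, is shorter than that bond at the transition state of channel 1, 2.33 Å. In bond order, the share of its change in bond order that C8-C1 has made at the transition state of channel 2, 56%, is smaller than that at the transition state of channel 1, 64%.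

Does the C8-C1 distance at the transition state go along with the barrier here?

In this pair the lower barrier in electronic energy at B3LYP-D3/TZVP in the gas phase goes with the longer C8-C1 distance at the transition state.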